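`O[C:5](O)=[O:3].C[C:4](N)=[CH2:2]`

The forecaster pictured a carbon-carbon double bond adding across a carbonyl bond to close a ring of four atoms. It reasoned that a concerted addition of this kind would be electronically disfavoured for two simple double bonds, and that the reaction would have to borrow from the polarity of the partners.

What would each reacting atom contribute? The forecaster argued that the amino group on C4 would push electron density onto the methylene carbon C2, making C2 the nucleophilic end. C4 should then take on iminium character once C2 attacked. C5 should be the electrophilic site, and the forecaster reasoned that its two hydroxyl groups would blunt that electrophilicity.

How far apart would the atoms stand at the transition state? The forecaster expected C2-C5 to run ahead, at a separation typical of a carbon-carbon bond being formed. It expected C4-O3 to trail, with a negatively charging O3 swinging toward C4 from a greater distance.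

Where on the path would the transition state sit? The forecaster reasoned that this carbonyl group would be a poor acceptor. It concluded that the transition state would be central, neither clearly early nor clearly late.

How high would the barrier be? The forecaster assumed that the blunted C5 would add to the climb, and that nothing around the molecules would stabilise the separation of charge.

Now the structures themselves. Partner A is `[CH2:2]=[C:4](C)N`, which bears C2 and C4, and partner B is `[O:3]=[C:5](O)O`, which bears O3 and C5. C2 is the methylene end of partner A, and C4 carries the methyl and amino groups. C5 carries two hydroxyl groups and the doubly bonded O3. In the product, C2-C5 and C4-O3 are new bonds, and they close a ring of four atoms through C2, C4, O3 and C5.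

Does one saddle point connect the two ends? The path has a single stage, and the saddle point has a single imaginary frequency of 415i cm-1.

How close are the two carbons of the new bond? The calculation has C2-C5 at 1.63 Å at the transition state, with C2-C5 at 1.54 Å at the product end of the path. The blind forecast of 1.95 Å for C2-C5 at the transition state is 0.32 Å longer than the calculated value.

And the carbon-oxygen pair? The optimised structure holds C4-O3 at 2.37 Å, with C4-O3 at 1.49 Å at the product end of the path. The blind forecast of 2.25 Å for C4-O3 at the transition state is 0.12 Å shorter than the calculated value and counts as a hit.

Next comes the bonding itself, and here charges are IAO charges and bond orders are Wiberg bond orders in the IAO basis, at B3LYP-D3(BJ)/def2-SVP. The saddle point carries C2-C5 with a bond order of 0.77 at the transition state and C4-O3 with a bond order of 0.11. C2-C5 has covered 81% of the way to its product bond order, and C4-O3 has covered 13% of the way to its product bond order. The two forming bonds have made 47% of their change in bond order on average. The blind forecast that the transition state would be central holds: this is a central transition state. The two drawn double bonds stand at C4-C2 with a bond order of 1.07 at the transition state and C5-O3 with a bond order of 1.31. Along the path C2-C5 changes before C4-O3.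

Which way does charge move between the partners? Partner A has given up 0.61 e of charge at the transition state, and partner B has taken up 0.61 e of charge at the transition state. On the methylene end the path leads from C2 with a charge of -0.42 e at the reactant end of the path to C2 with a charge of -0.33 e at the transition state. At the carbonyl oxygen it leads from O3 with a charge of -0.49 e at the reactant end of the path to O3 with a charge of -0.71 e at the transition state.

Which pair of frontier orbitals stands closer? Partner A brings the HOMO of partner A at -5.5 eV at B3LYP-D3(BJ)/def2-SVP, and partner B brings the LUMO of partner B at 0.8 eV at B3LYP-D3(BJ)/def2-SVP. The gap from the HOMO of partner B to the LUMO of partner A at B3LYP-D3(BJ)/def2-SVP, 9.2 eV, is larger than the gap from the HOMO of partner A to the LUMO of partner B at B3LYP-D3(BJ)/def2-SVP, 6.2 eV.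

What does the step cost in energy? Unless something else is named, an energy here is an electronic energy at M06-2X/def2-TZVP on geometries from B3LYP-D3(BJ)/def2-SVP in the gas phase, and a barrier is counted from the complex of the two partners. The step as a whole comes with a reaction energy of 11.4 kcal/mol in electronic energy between the minima at the two ends of the path at M06-2X/def2-TZVP//B3LYP-D3(BJ)/def2-SVP in the gas phase. Reshaping each partner for the saddle point has its price, and the electronic distortion energy of partner B at B3LYP-D3(BJ)/def2-SVP in the gas phase, 55.6 kcal/mol, is larger than that of partner A, 18.7 kcal/mol. The attraction between the reshaped partners enters the account: the 18.7 kcal/mol of electronic energy to distort partner A, the 55.6 kcal/mol of electronic energy to distort partner B and the electronic interaction energy of -41.7 kcal/mol between them add up to the barrier of 32.6 kcal/mol in electronic energy above the separated molecules at B3LYP-D3(BJ)/def2-SVP in the gas phase. The last height to state is a barrier of 38.6 kcal/mol in electronic energy above the complex of the two partners at M06-2X/def2-TZVP//B3LYP-D3(BJ)/def2-SVP in the gas phase. The blind forecast of 29.0 kcal/mol for the barrier in electronic energy above the complex of the two partners at M06-2X/def2-TZVP//B3LYP-D3(BJ)/def2-SVP in the gas phase lies 9.6 kcal/mol under the calculated value.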